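The groups on and next to the reacting atoms can be read straight off the drawing of this step: `[H]/N=[C:7](/N)[O:5]/[N:6]=C(/C)N>>[H]/N=[C:7](N)\[N+:6](=C(/C)N)[O-:5]`. A carbon-nitrogen bond forms and a carbon-oxygen bond breaks: this pattern the step shares with the other members of its class, steps that start from one molecule, all from two public data sets, all recomputed alike. Membership goes by the changing bonds and by which of them share an atom, not by what else the molecule bears; the largest member has 10 non-hydrogen atoms. The reactant is an open chain in which C7, O5 and N6 stand in a row, with one further carbon beyond N6. C7 carries three heteroatoms: a double bond to an imine nitrogen that bears one hydrogen, a single bond to an amino group, and a single bond to O5. O5 has two neighbours, C7 and N6, and bears no hydrogen. N6 has O5 on one side and a double bond to the further carbon on the other, and it bears no hydrogen either. That further carbon, next to the reacting atoms, carries a methyl group and a second amino group. In this step C7 changes its partner: C7-O5 breaks and C7-N6 forms. New in the product is the bond from N6 to C7, which now bears N6 in place of O5. N6 has three neighbours and a formal positive charge, while O5, attached to N6 alone, has a formal negative charge, and the molecule stays neutral overall. On geometries from B3LYP-D3(BJ)/def2-SVP throughout: electronic energies in the gas phase, with barriers from the minimum at the reactant end of the path. From B3LYP/def2-SVP to B3LYP-D3(BJ)/def2-SVP this step's barrier goes from 57.0 kcal/mol to 56.3 kcal/mol: by -0.7 kcal/mol. Over 120 steps of the class, computed alike, that change has a median of -0.8 kcal/mol; its middle eight tenths run from -1.8 kcal/mol to -0.2 kcal/mol: this step lies inside that span. The class moves by -0.8 kcal/mol in the median, by less than its allowance; on a single step the median may help or not; for a next step computed alike expect the barrier at B3LYP-D3(BJ)/def2-SVP within 1.0 kcal/mol of its barrier at B3LYP/def2-SVP plus the class's median: the sum lay that near in eight of ten or more of the steps counted. This step itself: 57.0 kcal/mol at B3LYP/def2-SVP against 56.3 kcal/mol at B3LYP-D3(BJ)/def2-SVP, 0.7 kcal/mol apart; with the median added 56.2 kcal/mol, 0.1 kcal/mol apart: within the allowance. This step is itself among the 120 steps counted.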